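At the reactant end there are two molecules, `[C-:9]#[O+:8]` and `C/C=[C:1](\N)[NH:7]O`. In the second of them C1 is one end of a carbon-carbon double bond, and it carries an amino group and the nitrogen N7. N7 itself holds a hydrogen and a hydroxyl group. The small partner consists of C9 and O8 alone.

The product is `C/C=[C:1](\N)[C:9](=[O:8])[NH:7]O`. Here C9 stands between C1 and N7. To get there, C9-C1 forms, N7-C9 forms, and N7-C1 breaks. C1, N7 and C9 make up a three-membered ring at the transition state, and O8 lies outside that ring, attached to C9.

What is open? How far apart do the three ring atoms stand as the path is followed, where on the path does the transition state lie, and how high is it? And does the path have one stage or several?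

Some conventions come in at this place. In what follows, bond orders are Wiberg bond orders in the IAO basis. As for the energies, energies are given in electronic energy at B3LYP-D3(BJ)/def2-SVP in the gas phase, unless something else is named, and a barrier is counted from the complex of the two partners.

Where does C9 stand relative to N7 and to C1 once the stretch is entered, and what has become of the old bond from N7 to C1? The calculation finds that at 26% of the stretch of the path in which the bonds change the electronic energy at B3LYP-D3(BJ)/def2-SVP in the gas phase is 23.0 kcal/mol above the complex of the two partners, with C9-C1 at 2.30 Å (bond order 0.05), N7-C9 at 1.94 Å (0.38), N7-C1 at 1.47 Å (0.95).

The next thing to look for is the top of the path. Where does it lie? According to the computed path, the transition state comes at 66% of the stretch of the path in which the bonds change. The three ring atoms are the thing to look at there: at 66% of the stretch of the path in which the bonds change the electronic energy at B3LYP-D3(BJ)/def2-SVP in the gas phase is 62.3 kcal/mol above the complex of the two partners, with C9-C1 at 1.76 Å (bond order 0.54), N7-C9 at 1.51 Å (0.90), N7-C1 at 1.74 Å (0.54).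

How do the new bond to C1 and the old bond to C1 compare at this place? By their bond orders, at the transition state, C9-C1 and N7-C1 are about equally far along. And how is the position of the saddle point to be described? Judged by how far the bond changes have come, the transition state is central.

How high is the climb, then? The path's own level yields a barrier in electronic energy above the complex of the two partners at B3LYP-D3(BJ)/def2-SVP in the gas phase that comes to 62.3 kcal/mol. A single-point energy on the same geometries leads to a barrier in electronic energy above the complex of the two partners at ωB97M-V/def2-TZVP//B3LYP-D3(BJ)/def2-SVP in the gas phase that comes to 71.5 kcal/mol.

Is there any resting place between the two ends? In the calculation, the path runs in one stage.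

What remains is the product end of the stretch. There the question is whether C9 now sits between its two new neighbours, and what distance separates N7 from C1. The optimised path shows that at 99% of the stretch of the path in which the bonds change the electronic energy at B3LYP-D3(BJ)/def2-SVP in the gas phase is 32.2 kcal/mol above the complex of the two partners, with C9-C1 at 1.56 Å (bond order 0.89), N7-C9 at 1.36 Å (1.21), N7-C1 at 2.08 Å (0.07).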